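`CCOc1ccccc1-[n:9]1[n:6][n:5][c:8](C)[n:3]1`

What am I looking at in this tetrazole step, atom by atom?

Start with the groups at the reacting atoms as drawn. N9 carries a benzene ring, and that ring has an ethoxy group on the carbon next to the one bonded to N9. C8 carries a methyl group. N6, N5 and N3 are bare ring nitrogens. Here is the whole step with its labels: `CCOc1ccccc1-[n:9]1[n:6][n:5][c:8](C)[n:3]1>>CCOc1ccccc1[N-:9][N+:3]#[C:8]C.[N:6]#[N:5]`. As drawn, from left to right, this step is a loss of dinitrogen from a 2-substituted tetrazole to a nitrile imine.

The tetrazole `CCOc1ccccc1-[n:9]1[n:6][n:5][c:8](C)[n:3]1` has a ring of five atoms: N9, N6, N5 and N3 are its nitrogens, and C8 is its one carbon. N9 is bonded to N6 and N3, C8 is bonded to N5 and N3, and N6 is bonded to N5. The reactant has no formal charges.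

Two bonds break: C8-N5 and N9-N6. With both broken, N6 and N5 form a molecule of their own, dinitrogen `[N:6]#[N:5]`, with N6-N5 drawn as a triple bond. The other product, `C[C:8]#[N+:3][N-:9]c1ccccc1OCC`, is an open chain that runs from the benzene ring through N9 and N3 to C8 and its methyl group. In that chain, C8-N3 is drawn as a triple bond, N3 bears a formal positive charge and N9 bears a formal negative charge.

Every structure stays as optimised in the gas phase; a solvent model changes the energy alone; barriers are told in electronic energy, at B3LYP-D3(BJ)/def2-SVP; each barrier stands above the reactant at its lowest located minimum. This step has a barrier of 38.2 kcal/mol in the gas phase and one of 40.4 kcal/mol in a conductor-like polarizable continuum model of acetonitrile, a shift of +2.2 kcal/mol with the change of medium. Looking at all 274 counted steps of this class, the shift of the barrier has +3.0 kcal/mol as its median and +1.0 kcal/mol to +3.6 kcal/mol as the span of eight in ten; this step is one of the counted; it lies within that span. Where a further step of this class comes in, the barrier in the gas phase plus 3.0 kcal/mol serves as the estimate of the one in the conductor-like model of acetonitrile; the margin on that is 2.0 kcal/mol (so far does the span reach from its median); that margin is on the change of medium alone; the margin of this class is larger than half of its median shift (2.0 kcal/mol against 3.0 kcal/mol): in eight of ten counted steps the barrier shifts the same way, by +1.0 kcal/mol at one end and +3.6 kcal/mol at the other. Worked through for this step, 38.2 kcal/mol plus 3.0 kcal/mol equals 41.2 kcal/mol; the barrier computed in the conductor-like model of acetonitrile is 40.4 kcal/mol; the gap, 0.8 kcal/mol, lies inside the margin; the barrier in the gas phase, left as it is, lies 2.2 kcal/mol from the value computed in the conductor-like model of acetonitrile.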